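Here is your drawing: `C#[C:8][C:3](=O)[N:4]1[CH2:2][CH2:9][CH2:7][C@@H:1]([n:5]2nc(C#CCOc3ccccc3)c3c(N)ncnc32)[CH2:6]1`

Start at the terminal alkyne. Its inner carbon, C8, is bonded to the carbonyl carbon C3, and C3 is bonded to the ring nitrogen N4. Follow the ring from there and you meet the moving part, C2-C9-C7-C1-C6-N4. On C1 sits N5, part of a fused pyrazolopyrimidine that carries an amino group and a phenoxypropynyl arm. What happens to that ring? The step is a piperidine ring passing out of its chair. Which chair do you begin from? The chair is the one in which N5 on C1 is axial, and the path starts from this chair, which need not be the lower one. Where do the figures come from? The neural network potential OrbMol v2 gave the energies and coordinates.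

The forecaster read the ring as a chair whose amide nitrogen stayed planar, its lone pair delocalised into the carbonyl, and judged that this flattened corner made distortion cheaper than in an all-carbon ring. The crossing was placed at a half-chair-like arrangement, where neighbouring ring atoms approached eclipsing. The forecaster also saw that the fused heteroaryl group on C1 began axial, in contact with an axial hydrogen, and reasoned that the start was not the best chair. Moving on to a twist-boat let N5 swing to a pseudo-equatorial place, which relieved that strain and, in the forecaster's view, kept the end from lying as far up as in an ordinary ring. The slim alkynyl acyl group was taken to stay in plane with N4 and add little hindrance. The distant phenoxypropynyl arm was counted as a spectator, worth only small contacts.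

What did the calculation find? From the chair the ring goes over to a boat-like form. The potential aims to copy ωB97M-V/def2-TZVPD. What can you track along the way? In the chair the ring's puckering amplitude is 0.54 Å, at the top 0.57 Å, in the boat-like form 0.72 Å. And the acyl end of the ring? The total of the bond angles around N4 moves from about 360° through 360° at the top to about 360°, and the tilt about C3-N4, counted from flat, measures about 0° at the top. Counting starts at the starting minimum, with gas-phase electronic energy. The path begins with a climb of 6.5 kcal/mol to the saddle point. The path began from one starting conformer. How did the forecast do? On the barrier the forecaster offered 9.5 kcal/mol, which is 3.0 kcal/mol too high. And the end of the step? The end lies 4.4 kcal/mol above the start, and from there the path has a return barrier of 2.1 kcal/mol. For end minus start the guess stood at 4.0 kcal/mol, 0.4 kcal/mol too low. Where does the path stop? The step ends short of the other chair, which was not calculated.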